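The forecaster of this step saw the drawn structures, the bonds that change, the level of theory and the medium, and it saw no number of the calculation. The reaction as drawn is `CC(C)(C)[N+:3](=[CH2:1])[O-:4].FC(F)(F)C(F)(F)[CH:2]=[CH2:9]>>CC(C)(C)[N:3]1[CH2:1][CH2:9][C@H:2](C(F)(F)C(F)(F)F)[O:4]1`. The step drawn here, read from left to right, is a 1,3-dipolar cycloaddition of a nitrone to an alkene. Here partner A is `[CH2:1]=[N+:3]([O-:4])C(C)(C)C`, which bears C1, N3 and O4, and partner B is `[CH2:9]=[CH:2]C(F)(F)C(F)(F)F`, which bears C2 and C9. In partner A, N3 carries the tert-butyl group and a formal positive charge, joined by a double bond to the methylene carbon C1 and by a single bond to O4, which carries the formal negative charge. In partner B, C2 bears the pentafluoroethyl group and a double bond links it to the methylene end C9. Two bonds form, C1-C9 and O4-C2. The C1-N3 and C9-C2 double bonds drop to single bonds. The product as drawn holds a five-membered ring.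

The forecaster reasoned that the pentafluoroethyl group would lower the orbitals of the alkene and make it a good partner for the dipole. The forecaster expected the tert-butyl group and the fluoroalkyl group to add to the barrier. It judged that this barrier should stand somewhat above that of an activated alkene. The forecaster expected C1-C9 to be the more advanced bond, since C9 should be the open terminus and C1 the more reactive end. It reasoned that O4-C2 should trail at the carbon bearing the fluoroalkyl group. The forecaster concluded that both forming bonds would still be longer than their final values and that the transition state would be central.

For the calculation, energies are given in free energy (low modes after Grimme, 1 M) at ωB97M-V/def2-TZVP//B3LYP-D3(BJ)/def2-SVP in the gas phase and a barrier is counted from the complex of the two partners, unless something else is named. This step's numbers are for its endo transition state. The computed surface has a barrier of 5.2 kcal/mol above the separated molecules, in electronic energy at B3LYP-D3(BJ)/def2-SVP in the gas phase. The climb from the complex comes out as a barrier of 22.9 kcal/mol above the complex of the two partners, in free energy (low modes after Grimme, 1 M) at ωB97M-V/def2-TZVP//B3LYP-D3(BJ)/def2-SVP in the gas phase. The blind forecast of 23.0 kcal/mol for the barrier in free energy (low modes after Grimme, 1 M) above the complex of the two partners at ωB97M-V/def2-TZVP//B3LYP-D3(BJ)/def2-SVP in the gas phase proved 0.1 kcal/mol too high, which counts as a hit. The step as a whole carries a -20.8 kcal/mol reaction energy between the minima at the two ends of the path, in free energy (low modes after Grimme, 1 M) at ωB97M-V/def2-TZVP//B3LYP-D3(BJ)/def2-SVP in the gas phase, and along the path the bonds change in one stage. Each partner must deform to reach the saddle point: the electronic distortion energy of partner A at B3LYP-D3(BJ)/def2-SVP in the gas phase, 14.0 kcal/mol, and that of partner B, 13.4 kcal/mol, are about the same. Against this stands an electronic interaction energy of -22.3 kcal/mol between the two distorted partners at the transition state at B3LYP-D3(BJ)/def2-SVP in the gas phase.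

The geometry comes next. The cycloadduct has C1-C9 measuring 1.53 Å at the product end of the path, and the optimised saddle point has C1-C9 measuring 2.08 Å at the transition state. The forecast of 2.15 Å for C1-C9 proved 0.07 Å too long, which counts as a hit. At the oxygen end of the ring, the cycloadduct has O4-C2 measuring 1.41 Å at the product end of the path, and the saddle point has O4-C2 measuring 2.18 Å at the transition state. The forecast of 2.40 Å for O4-C2 proved 0.22 Å too long.

Among the frontier orbitals of the free partners, the gap from the HOMO of partner B to the LUMO of partner A at B3LYP-D3(BJ)/def2-SVP, 7.9 eV, is larger than the gap from the HOMO of partner A to the LUMO of partner B at B3LYP-D3(BJ)/def2-SVP, 5.0 eV. Charges are IAO charges and bond orders are Wiberg bond orders in the IAO basis, at B3LYP-D3(BJ)/def2-SVP. Turning to the charges, partner A has given up 0.07 e of charge at the transition state and partner B has taken up 0.07 e of charge at the transition state. The dipole's oxygen shows a charge of -0.52 e on O4 at the reactant end of the path and then a charge of -0.41 e on O4 at the transition state. The alkene terminus shows a charge of -0.25 e on C9 at the reactant end of the path and then a charge of -0.29 e on C9 at the transition state.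

How far have the bonds come at the saddle point? For the new bonds, the bond order of C1-C9 at the transition state, 0.46, is larger than that of O4-C2, 0.31. Among the bonds of the two partners, the structure shows a bond order of 1.35 for C1-N3 at the transition state, a bond order of 1.49 for C9-C2 and a bond order of 1.27 for N3-O4. On the scale of the whole path, C1-C9 stands at 46% of its change in bond order, and O4-C2 stands at 31% of its change in bond order. The two forming bonds have made 39% of their change in bond order on average, with a synchronicity of 0.81 at the transition state. As for the place of the saddle point on the path, the blind forecast that the transition state would be central does not hold: this is an early transition state.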